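A forecaster working from the drawn structures alone could see which atoms are joined and which groups they carry, but it could see no computed energy, length or charge. The step as drawn is `C/[CH:2]=[CH:7]/[CH:4]=[CH:3]/C.FC(F)[CH:5]=[O:6]>>C[C@@H:2]1[CH:7]=[CH:4][C@H:3](C)[O:6][C@@H:5]1C(F)F`. As drawn, from left to right, this step is a hetero-Diels-Alder reaction of a diene with a heterodienophile. Partner A is `C/[CH:2]=[CH:7]/[CH:4]=[CH:3]/C`, which bears C2, C3, C4 and C7, and partner B is `[O:6]=[CH:5]C(F)F`, which bears C5 and O6.

Methyl groups stand on C2 and C3, the two ends of the four-carbon chain, and a difluoromethyl group stands on C5. Two bonds form, C2-C5 and C3-O6, and they close a six-membered ring that contains one oxygen atom. In the drawn product C7-C4 rises to a double bond, while C2-C7, C4-C3 and C5-O6 each drop to a single bond.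

The forecaster reasoned that the difluoromethyl group would make C5 more electrophilic. It reasoned that the methyl groups would make the diene richer in electrons. From this it expected the nucleophilic end C2 to attack C5, and it expected C2-C5 to be well developed at the transition state. C3-O6 should still be long at that point, with O6 acquiring partial negative charge. The forecaster judged the transition state central, since the forming carbon-carbon bond would be well developed. For the barrier, the forecaster reasoned that an uncatalysed thermal step of an aldehyde with a simple diene would be slow. It thought that the two fluorines would help by activating the carbonyl, and it thought that the methyl groups would also help.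

The calculation locates the endo transition state, in which the reacting atoms form a ring of six atoms. The path runs in one stage. The optimised structure has a C2-C5 distance of 2.03 Å at the transition state, and the forecast of 2.02 Å for C2-C5 was 0.01 Å too short, which counts as a hit. Across the ring, the carbon-oxygen contact appears as a C3-O6 distance of 2.07 Å; the forecast of 2.60 Å for C3-O6 was 0.53 Å too long. The ring closes with a C2-C5 distance of 1.54 Å at the product end of the path and a C3-O6 distance of 1.43 Å.

How far have the bonds come at the saddle point? For this question, the bond orders are of Wiberg's kind, in the IAO basis and the charges are IAO charges, at B3LYP-D3(BJ)/def2-SVP. The two new bonds appear as C2-C5 with a bond order of 0.47 at the transition state and C3-O6 with a bond order of 0.32. Along the chain of partner A stand C2-C7 with a bond order of 1.36, C7-C4 with a bond order of 1.44 and C4-C3 with a bond order of 1.44. The carbonyl of partner B appears as C5-O6 with a bond order of 1.43. Expressed as progress, C2-C5 has made 47% of its change in bond order, and C3-O6 has made 33% of its change in bond order. On average the two forming bonds stand at 40% of their change in bond order, with a synchronicity of 0.83 at the transition state. The blind forecast that the transition state would be central holds: the transition state is central.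

Next come the electrons passing between the two molecules. In the frontier orbitals, the gap from the HOMO of partner B to the LUMO of partner A at B3LYP-D3(BJ)/def2-SVP, 7.3 eV, is larger than the gap from the HOMO of partner A to the LUMO of partner B at B3LYP-D3(BJ)/def2-SVP, 4.0 eV. Between the partners, partner A has given up 0.28 e of charge at the transition state, and partner B has taken up 0.28 e of charge at the transition state.

The energies remain, and here the level is ωB97M-V/def2-TZVP//B3LYP-D3(BJ)/def2-SVP in the gas phase, energies are told in electronic energy and a barrier is measured from the separated molecules, save where something else is named. Deforming the two partners into their transition-state shapes carries a cost: the electronic distortion energy of partner B at B3LYP-D3(BJ)/def2-SVP in the gas phase, 15.2 kcal/mol, is smaller than that of partner A, 25.7 kcal/mol. Against this cost stands an electronic interaction energy of -29.7 kcal/mol between the two distorted partners at the transition state at B3LYP-D3(BJ)/def2-SVP in the gas phase. The step as a whole has a reaction energy of -33.8 kcal/mol in electronic energy between the separate, relaxed molecules of the two sides at ωB97M-V/def2-TZVP//B3LYP-D3(BJ)/def2-SVP in the gas phase. The climb to the transition state comes out as an 11.1 kcal/mol barrier in electronic energy above the separated molecules at B3LYP-D3(BJ)/def2-SVP in the gas phase. The second figure for the same climb is a 16.8 kcal/mol barrier in electronic energy above the separated molecules at ωB97M-V/def2-TZVP//B3LYP-D3(BJ)/def2-SVP in the gas phase. The blind forecast of 25.0 kcal/mol for the barrier in electronic energy above the separated molecules at ωB97M-V/def2-TZVP//B3LYP-D3(BJ)/def2-SVP in the gas phase was 8.2 kcal/mol too high.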